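What am I looking at in `C[C:1](=[CH2:9])[CH2:6][S@@:4](C)=[N:3]C(=O)C1OCCO1>>C[C:1]([CH2:9][N:3](C(=O)C1OCCO1)[S:4]C)=[CH2:6]`, and which bonds change between the two sides?

Take the groups around the reacting atoms in `[CH2:9]=[C:1](C)[CH2:6][S@@:4](C)=[N:3]C(=O)C1OCCO1` as they are drawn. S4 carries a methyl group, a double bond to N3 and a single bond to the methylene carbon C6. N3 carries an acyl group. C6 is joined to C1, and C1 bears a methyl group and a double bond to the methylene end C9.

The step drawn here, read from left to right, is a [2,3] rearrangement of an allyl sulfilimine to an N-allyl sulfenamide.

The carbonyl carbon of the acyl group carries a five-membered ring of three carbons and two oxygens, attached through the carbon between the two oxygens. On the product side, `[CH2:6]=[C:1](C)[CH2:9][N:3]([S:4]C)C(=O)C1OCCO1` has three partners on N3: the acyl group, S4 and C9. S4 has two partners there, N3 and its methyl group. Between the two sides, C9-N3 forms and C6-S4 breaks. Along the carbon chain, C1-C6 rises to a double bond and C9-C1 drops to a single bond. The bond between sulfur and nitrogen is drawn double on the left and single on the right. On the right, the methylene carbon C9 stands between C1 and N3, and C6 is the methylene end.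

By reaction energy is meant the difference between the reactant and the product, each at its lowest located minimum; both levels are run on one set of geometries, from B3LYP-D3(BJ)/def2-SVP; the comparison is of electronic energies in the gas phase. From B3LYP-D3(BJ)/def2-SVP to ωB97M-V/def2-TZVP this step's reaction energy goes from -27.5 kcal/mol to -18.8 kcal/mol; the shift is +8.7 kcal/mol. For this class (70 counted steps), the median shift is +6.8 kcal/mol and eight of ten fall between +5.8 kcal/mol and +8.2 kcal/mol; among those counted, this step lies over that span. Given a further step of the class, its reaction energy at B3LYP-D3(BJ)/def2-SVP plus 6.8 kcal/mol stands for the one at ωB97M-V/def2-TZVP, give or take 1.4 kcal/mol, that span's farthest reach from its median; it is the shift's spread that the margin measures: how near either level comes to the true value is another matter. On this step: -27.5 kcal/mol plus 6.8 kcal/mol gives -20.7 kcal/mol; at ωB97M-V/def2-TZVP the calculation gives -18.8 kcal/mol, 1.9 kcal/mol away, outside the margin; the rule aside, 8.7 kcal/mol separates the value at B3LYP-D3(BJ)/def2-SVP from the value at ωB97M-V/def2-TZVP.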